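On seeing the structures, the forecaster thought of a carbon-hydrogen bond adding across a carbon-nitrogen double bond. The drawn reaction is `C[C:4](C)=[NH:7].N[CH:1](N)O>>C[C:4](C)([NH2:7])[C:1](N)(N)O`. To fix the names: partner A is `N[CH:1](N)O`, which bears C1 and H1, and partner B is `C[C:4](C)=[NH:7]`, which bears C4 and N7. Reading the drawing, C1-H1 breaks, H1-N7 forms and C1-C4 forms, and the reacting atoms C1, H1, N7 and C4 close a ring of four atoms at the saddle point.

The forecaster reasoned that a four-centre ring of this kind would give poor orbital overlap at the migrating hydrogen, and it expected a high barrier on that ground. It reasoned that the two amino groups and the hydroxyl group on C1 should make that carbon a nucleophile toward C4 and the hydrogen hydridic, but it was mistaken about the carbon, which is saturated and left electron-poor by these groups. The forecaster judged N7 to be a reasonable acceptor for the hydrogen. At the saddle point the hydrogen was expected to sit roughly midway, with the old bond to carbon stretched and the new bond to nitrogen still somewhat long. The forecaster pictured near-symmetric bond changes and a small release of energy, so it expected a central transition state.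

What has to be known to test any of this? The geometry of the ring comes before any energy. How long is the new bond to nitrogen while the hydrogen is in flight? The optimised saddle point has an H1-N7 distance of 1.36 Å at the transition state, set against an H1-N7 distance of 1.02 Å at the product end of the path. On this length, the blind forecast of 1.32 Å for H1-N7 at the transition state is 0.04 Å shorter than the calculated value and counts as a hit. And where has the hydrogen come from? The bond it leaves starts from a C1-H1 distance of 1.11 Å at the reactant end of the path, and the saddle point shows a C1-H1 distance of 1.56 Å at the transition state. The forecast of 1.38 Å for C1-H1 is 0.18 Å shorter than the calculated value. The remaining side of the ring is the carbon-carbon contact, for which the calculation finds a C1-C4 distance of 2.25 Å and a C1-C4 distance of 1.58 Å at the product end of the path.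

Lengths alone do not tell how far a bond has changed, and a second measure is needed. A convention is due here: by bond order is meant the Wiberg bond order in the IAO basis, by charge the IAO charge. For the breaking bond, C1-H1 has made 81% of its change in bond order at the transition state. For the two forming bonds, H1-N7 has made 32% of its change in bond order, and C1-C4 has made 29% of its change in bond order. The bond changes are thus less symmetric than the forecaster pictured, with the breaking bond ahead of both forming bonds. Over the whole ring, the three forming and breaking bonds have made 47% of their change in bond order on average. As to the place of the saddle point on the path, the blind forecast that the transition state would be central holds: this is a central transition state.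

Does charge move between the two molecules on the way? In the calculation, partner A has given up 0.19 e of charge at the transition state. On the migrating hydrogen itself the computed values are 0.10 e on H1 at the reactant end of the path and 0.32 e on H1 at the transition state. The guess of a hydridic hydrogen does not hold here, since H1 grows more positive on the way to the saddle point.

Now the energies, and a further convention must be set down: energies are given in electronic energy at B3LYP-D3(BJ)/def2-SVP in the gas phase, unless something else is named, and a barrier is counted from the complex of the two partners. What does it cost to bend each molecule into the shape it has in the ring? Here the electronic distortion energy of partner B at B3LYP-D3(BJ)/def2-SVP in the gas phase, 17.6 kcal/mol, is smaller than that of partner A, 53.1 kcal/mol. What do the two bent molecules then do to one another? The computed answer is an electronic interaction energy of 4.7 kcal/mol between the two distorted partners at the transition state at B3LYP-D3(BJ)/def2-SVP in the gas phase. Where does the path end? The two ends are separated by a -10.8 kcal/mol reaction energy in electronic energy between the minima at the two ends of the path at B3LYP-D3(BJ)/def2-SVP in the gas phase. The last question is how high the saddle point stands. The climb comes out as a barrier of 85.6 kcal/mol in electronic energy above the complex of the two partners at B3LYP-D3(BJ)/def2-SVP in the gas phase. Concerning that height, the blind forecast of 40.0 kcal/mol for the barrier in electronic energy above the complex of the two partners at B3LYP-D3(BJ)/def2-SVP in the gas phase lies 45.6 kcal/mol under the calculated value.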